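Which bonds change between the named atoms in the step `FC(F)(F)[CH:1]=[CH2:4].C[C:2](=[O:9])[O:7][OH:6]>>FC(F)(F)[C@@H:1]1[CH2:4][O:6]1.C[C:2]([OH:9])=[O:7]`, and what barrier does that step carry?

As drawn, the alkene carbon C1 bears a trifluoromethyl group and one hydrogen, and its partner C4 is a terminal methylene end with two hydrogens. The step drawn here, read from left to right, is an epoxidation of an alkene by a peracid (the Prilezhaev reaction). The alkene is 3,3,3-trifluoropropene, and the double bond between C1 and C4 is the one double bond in that molecule. The peracid is peracetic acid: a methyl group sits on C2, C2 carries the carbonyl oxygen O9 by a double bond and the oxygen O7 by a single bond, and O7 is joined to O6, which bears H6. O6 is the end of the peroxide chain and is the oxygen that ends up on the alkene carbons.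

At the alkene, C4-O6 forms, C1-O6 forms, and C4-C1 drops to a single bond. O6 parts from the peracid as O6-O7 breaks. Its hydrogen stays with the acid part: O6-H6 breaks and H6-O9 forms. Within that acid part, C2-O9 drops to a single bond and O7-C2 rises to a double bond.

The new ring in the epoxide is three-membered, made of C1, C4 and O6, and C1 now bears the ring oxygen, the trifluoromethyl group and one hydrogen, drawn with a defined configuration. The acid part comes away as acetic acid, with O7 as its carbonyl oxygen and O9 as its hydroxyl oxygen.

Counted from the separated molecules: electronic energies, gas phase, geometries from B3LYP-D3(BJ)/def2-SVP throughout. Between B3LYP/def2-SVP and B3LYP-D3(BJ)/def2-SVP this step's barrier moves by -3.4 kcal/mol: from 21.6 kcal/mol to 18.2 kcal/mol. Over 149 steps of the class, computed alike, that change has a median of -4.3 kcal/mol; its middle eight tenths run from -5.4 kcal/mol to -3.5 kcal/mol: this step lies over the upper end of that span. Add the class's median to a barrier at B3LYP/def2-SVP: in eight of ten or more of these steps the sum lay within 1.1 kcal/mol of the barrier at B3LYP-D3(BJ)/def2-SVP; on a next step of the class allow for as much. For this step too the sum came within the allowance: 17.3 kcal/mol, 0.9 kcal/mol from its barrier at B3LYP-D3(BJ)/def2-SVP.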